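`COB(OC)[C@@H:9]1[CH:7]=[CH:8][CH2:5]1`

The bonds to be made and broken are read off C9, C7, C8 and C5 in `COB(OC)[C@@H:9]1[CH:7]=[CH:8][CH2:5]1>>COB(OC)/[CH:9]=[CH:7]/[CH:8]=[CH2:5]`. C9-C5 breaks. C9-C7 rises to a double bond. C8-C5 rises to a double bond. C7-C8 drops to a single bond. No new bond joins atoms that were apart, so this is a ring opening, and the drawn product is an isomer of the reactant.

What is being opened? The reactant as drawn is a cyclobutene, a four-membered ring of carbon atoms holding one double bond. C7 and C8 are the two carbons of that double bond, each with one hydrogen. C5 is the methylene of the ring, bonded to C8 and to C9. C9 bears one hydrogen and the dimethoxyboryl group, and it is the one stereocentre drawn. The bond that breaks, C9-C5, is the ring bond opposite the double bond.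

Where do the electrons of the breaking bond go? Drawn with arrows, four electrons are in play: the pair of C9-C5 and the pi pair of C7-C8. One pair ends up between C9 and C7, the other between C8 and C5. The reactant holds one carbon-carbon double bond and the product holds two.

What stands at the end of the step? The product is an open chain running C9, C7, C8, C5, a butadiene with no ring left. C5 is now a terminal methylene. The dimethoxyboryl group stays on C9, and both methoxy groups stay on boron. C9 is a double-bond carbon in the product, and the boron and C8 are drawn trans across C9-C7.

How high is the barrier to this opening?

Each number in a solvent rests on single points at the gas-phase geometries, in electronic energy at B3LYP-D3(BJ)/def2-SVP, and is set against the gas phase; the barrier is counted from the minimum at the reactant end of the path; up to 0.5 kcal/mol counts as about the same.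

The calculation assigns the opening of the ring a barrier of 30.9 kcal/mol in the gas phase.

The conductor-like model raises the barrier by 0.1 kcal/mol in acetonitrile and raises it by 0.1 kcal/mol in toluene: both count as about the same as in the gas phase.

SMD raises the barrier by 0.7 kcal/mol in acetonitrile and raises it by 0.6 kcal/mol in toluene.

For acetonitrile SMD leaves the barrier 0.6 kcal/mol above the conductor-like model's, the larger of the two gaps between the models.

The charges are IAO charges.

The labelled atoms are C9, C7, C8 and C5, the ring carbons of the reactant as drawn, and at them C9-C5 breaks, C9-C7 rises to a double bond, C8-C5 rises to a double bond and C7-C8 drops to a single bond.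

Signs aside, the labelled atoms bear about as much charge at the transition state as at the reactant end of the path.

In every 100 steps computed alike whose labelled atoms bear about as much charge, signs aside, at the transition state, acetonitrile in the conductor-like model lowers the barrier in 51, raises it in 16 and leaves it about the same in 33: this step belongs to the 33 with about the same barrier; in SMD acetonitrile raises this step's barrier.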